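Two new bonds have to be made in `C[C:7](=[O:9])[C:4](c1ccccn1)=[C:3]=[O:8].C[C:5]#[CH:6]>>C[c:7]1[o:9][c:5](C)[cH:6][c:3](=[O:8])[c:4]1-c1ccccn1`: O9-C5 and C3-C6. As drawn, from left to right, this step is a [4+2] cycloaddition of an alpha-oxoketene with an alkyne to a 4H-pyran-4-one. One reactant is a ketene: C3 carries O8 by a double bond and is joined by a second double bond to C4. C4 bears two substituents: a pyridine ring, attached through the ring carbon next to its nitrogen, and an acetyl group, whose carbonyl carbon is C7 and whose carbonyl oxygen is O9. C7 also carries a methyl group. The other reactant is propyne: C5 bears a methyl group, C6 bears a hydrogen atom, and a triple bond links the two. The product ring contains six atoms, in the sequence O9, C7, C4, C3, C6, C5, and O9-C5 closes it. No pair of bonded atoms parts completely: O9-C7 drops to a single bond, C4-C3 drops to a single bond, and C5-C6 goes from a triple to a double bond, while C7-C4 rises to a double bond. In the drawn product, the hydrogen-bearing C6 stands next to the carbonyl carbon C3, and the methyl-bearing C5 stands next to the ring oxygen O9. No structure was relaxed in a solvent model: each such model acts on the gas-phase geometries as they are; the zero of every barrier is the separated molecules; all barriers rest on electronic energies from B3LYP-D3(BJ)/def2-SVP. In the gas phase this step's barrier is 17.3 kcal/mol; in a conductor-like polarizable continuum model of toluene it is 18.0 kcal/mol: a change of +0.7 kcal/mol. With 277 steps of this class counted, a median shift of +1.4 kcal/mol is found, and a span of +0.8 kcal/mol to +1.8 kcal/mol for eight of ten; this step is one of the counted; it lies below that span. Where a further step of this class comes in, the class's rule gives that step's barrier in the conductor-like model of toluene as the one in the gas phase plus 1.4 kcal/mol, plus or minus 0.6 kcal/mol (so far does the span reach from its median); that margin is on the change of medium alone. Taking this step as the case, 17.3 kcal/mol plus 1.4 kcal/mol is 18.7 kcal/mol, and the calculation in the conductor-like model of toluene has 18.0 kcal/mol; the two lie 0.7 kcal/mol apart, outside the margin; with nothing added the gap would be the same, 0.7 kcal/mol.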